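`Br[C:1]#[N+:7][O-:4].O=C1CCC[CH:5]=[C:3]1F`

How high is the barrier of this ring closure, and how far does that number differ from one setting of the calculation to another?

The bonds change in a ring of five atoms at the saddle point, C1, N7, O4, C5 and C3, and the reaction as drawn is `Br[C:1]#[N+:7][O-:4].O=C1CCC[CH:5]=[C:3]1F>>O=C1CCC[C@H:5]2[O:4][N:7]=[C:1](Br)[C@@:3]12F`. Let us read the left side atom by atom. The nitrile oxide `[O-:4][N+:7]#[C:1]Br` is a short chain: bromine on C1, a triple bond from C1 to N7, then a single bond from N7 to O4. N7 carries a formal plus charge and O4 a formal minus charge, and the two ends of this three-atom unit are C1 and O4. The other partner, `O=C1CCC[CH:5]=[C:3]1F`, is a six-membered ring ketone. Beside the ketone carbon stands C3, which bears fluorine, and C3 is joined by a double bond to C5, which bears a hydrogen and continues into the three methylene groups that join it back to the ketone carbon.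

Now the right side. C1-C3 forms and O4-C5 forms in the same step: two bonds form and none breaks. The drawing fixes the pairing: the carbon end of the nitrile oxide goes to the fluorine-bearing carbon, and the oxygen end goes to the carbon with the hydrogen. C3-C5 drops to a single bond, and it is now shared between the ketone ring and the new ring. C1-N7 stands as a double bond in the product, with the bromine still on C1, and N7 is still bonded to O4. Both C3 and C5 are stereocentres as drawn: C3 holds fluorine, the ketone carbon, C1 and C5, and C5 holds hydrogen, O4, C3 and a methylene carbon. The ketone group stands unchanged on both sides. What remains is the height of the saddle point, and how far that height differs from one calculation to another.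

No structure was relaxed in a solvent: each number there rests on single points at the gas-phase geometries and is set against the gas phase; energies are electronic, at B3LYP-D3(BJ)/def2-SVP, the barrier counted from the complex of the two partners; 0.5 kcal/mol or less counts as about the same. The calculation gives this step a barrier of 14.0 kcal/mol in the gas phase. In the conductor-like model acetonitrile lowers the barrier by 0.2 kcal/mol and toluene lowers it by 0.1 kcal/mol: both count as about the same as in the gas phase. In SMD acetonitrile lowers the barrier by 0.8 kcal/mol and toluene lowers it by 0.2 kcal/mol: the second counts as about the same as in the gas phase. The two continuum models part most for acetonitrile: SMD gives a barrier 0.6 kcal/mol lower than the conductor-like model. By charge is meant the IAO charge. The labelled atoms are C1, N7 and O4 of the nitrile oxide and C3 and C5 of the ketone ring: C1-C3 and O4-C5 form, C1-N7 goes from triple to double, and C3-C5 drops to a single bond. At the transition state the labelled atoms bear 0.27 e less charge, signs aside, than at the reactant end of the path. Of every 100 steps computed alike whose labelled atoms bear over 0.10 e less charge, signs aside, at the transition state, acetonitrile in the conductor-like model lowers the barrier in 31, leaves it about the same in 36 and raises it in 33: this step is one of the 36 with about the same barrier; in SMD acetonitrile lowers this step's barrier.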